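On seeing `O=C1CC[N+:9](=[CH2:7])[N-:1]1.c1ccc(C[C:2]#[CH:8])nc1>>O=C1CC[N:9]2[CH2:7][C:2](Cc3ccccn3)=[CH:8][N:1]12`, the forecaster reasoned that the electronics would be set mainly by the dipole. As drawn, from left to right, this step is a 1,3-dipolar cycloaddition of an azomethine imine to an alkyne. Partner A is `[CH2:7]=[N+:9]1CCC(=O)[N-:1]1`, which bears N1, C7 and N9, and partner B is `[CH:8]#[C:2]Cc1ccccn1`, which bears C2 and C8.

The ring of partner A holds two nitrogens, a carbonyl carbon and two methylene carbons. N9 carries the formal positive charge and the methylene carbon C7, while N1 carries the formal negative charge and is bonded to the carbonyl carbon. In partner B, C8 is the terminal alkyne carbon, and C2 bears a methylene group linked to a pyridine ring. Two bonds form, C7-C2 and N1-C8. C7-N9 drops to a single bond. C2-C8 is drawn triple in partner B and double in the product. The product is drawn with two five-membered rings that share a nitrogen-nitrogen bond.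

The forecaster thought the alkyne only weakly polarised, since a methylene spacer stands between it and the pyridine ring. It reasoned that C7 should be the electrophilic end of the dipole and N1 the nucleophilic end. The forecaster argued that delocalisation of the lone pair on N1 toward the carbonyl oxygen would temper that end. It expected C7-C2 to be the shorter forming bond at the transition state. The terminal carbon C8 should be the accessible partner for the less nucleophilic nitrogen, and N1-C8 should stay the longer contact. Both contacts should remain well outside their final lengths, and that should place the transition state early. The forecaster assumed that distortion would control the barrier. It judged that the weakly activating substituent should not move that barrier much.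

In the calculation, the path has a single stage. The optimised saddle point has C7-C2 at 2.18 Å at the transition state. The forecast of 2.25 Å for C7-C2 was 0.07 Å too long, which counts as a hit. The other forming bond appears with N1-C8 at 2.24 Å. The forecast of 2.40 Å for N1-C8 was 0.16 Å too long. The closed ring has C7-C2 at 1.52 Å at the product end of the path and N1-C8 at 1.39 Å.

How far have the bonds come at the saddle point? Bond orders are Wiberg bond orders in the IAO basis and charges are IAO charges, at B3LYP-D3(BJ)/def2-SVP. The structure carries a C7-C2 bond order of 0.34 at the transition state and an N1-C8 bond order of 0.28. Beside them stand a C7-N9 bond order of 1.40 and a C2-C8 bond order of 2.49. The calculation also assigns a synchronicity of 0.86 at the transition state. Of the new bonds, C7-C2 has made 33% of its change in bond order at the transition state, and N1-C8 has made 25% of its change in bond order. The two forming bonds have made 29% of their change in bond order on average. The blind forecast that the transition state would be early holds: this is an early transition state.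

Charge comes next. The methylene end of partner A goes from a charge of -0.22 e on C7 at the reactant end of the path to a charge of -0.17 e on C7 at the transition state. Its nitrogen end goes from a charge of -0.35 e on N1 at the reactant end of the path to a charge of -0.29 e on N1 at the transition state. In partner B the substituted alkyne carbon goes from a charge of -0.05 e on C2 at the reactant end of the path to a charge of -0.08 e on C2 at the transition state. The terminal carbon goes from a charge of -0.22 e on C8 at the reactant end of the path to a charge of -0.18 e on C8 at the transition state.

The energetics remain. Unless the sentence names something else, read every energy as enthalpy at B3LYP-D3(BJ)/def2-TZVP on geometries from B3LYP-D3(BJ)/def2-SVP in the gas phase and every barrier as measured from the separated molecules. Partner A has the HOMO of partner A at -6.2 eV at B3LYP-D3(BJ)/def2-SVP and the LUMO of partner A at -1.7 eV at B3LYP-D3(BJ)/def2-SVP. Partner B has the HOMO of partner B at -7.0 eV at B3LYP-D3(BJ)/def2-SVP and the LUMO of partner B at -0.9 eV at B3LYP-D3(BJ)/def2-SVP. The gap from the HOMO of partner A to the LUMO of partner B at B3LYP-D3(BJ)/def2-SVP, 5.3 eV, and the gap from the HOMO of partner B to the LUMO of partner A at B3LYP-D3(BJ)/def2-SVP, 5.3 eV, are about the same. The step as a whole carries a -48.3 kcal/mol reaction energy between the separate, relaxed molecules of the two sides, in enthalpy at B3LYP-D3(BJ)/def2-TZVP//B3LYP-D3(BJ)/def2-SVP in the gas phase.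

What does it cost to reach the saddle point? The electronic distortion energy of partner A at B3LYP-D3(BJ)/def2-SVP in the gas phase, 12.5 kcal/mol, and that of partner B, 11.9 kcal/mol, are about the same. The 12.5 kcal/mol of electronic energy to distort partner A, the 11.9 kcal/mol of electronic energy to distort partner B and the electronic interaction energy of -19.9 kcal/mol between them add up to the barrier of 4.5 kcal/mol in electronic energy above the separated molecules at B3LYP-D3(BJ)/def2-SVP in the gas phase. The climb comes out as a 10.5 kcal/mol barrier above the separated molecules, in enthalpy at B3LYP-D3(BJ)/def2-TZVP//B3LYP-D3(BJ)/def2-SVP in the gas phase. The blind forecast of 16.0 kcal/mol for the barrier in enthalpy above the separated molecules at B3LYP-D3(BJ)/def2-TZVP//B3LYP-D3(BJ)/def2-SVP in the gas phase was 5.5 kcal/mol too high.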